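The reaction as drawn is `CCOc1cc[n:1]cc1.COC[CH2:2][Br:8]>>CCOc1cc[n+:1]([CH2:2]COC)cc1.[Br-:8]`. N1 is the ring nitrogen of a six-membered ring, and an ethoxy group sits on the ring carbon opposite it. C2 is a methylene carbon bearing Br8, and its other neighbour is a second methylene carbon that carries a methoxy group. The bond N1-C2 forms and the bond C2-Br8 breaks, which leaves a positive charge at N1 and a free bromide ion.

The step drawn here, read from left to right, is a Menshutkin-type alkylation of an azine at nitrogen by an alkyl halide.

From the structures alone, the forecaster reasoned that the ethoxy group would push electron density into the ring. That donation should make N1 a stronger nucleophile. C2 should be open to backside attack, and bromide should leave readily. The oxygen on the neighbouring carbon was expected to retard the attack slightly by induction. The forecaster judged that the ethoxy group would also stabilise the cation, and it expected the reaction energy to deepen somewhat. It concluded that the step should release energy once the charged products were solvated.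

Barriers are counted from the separated molecules; unless something else is named they are given in electronic energy, in a conductor-like polarizable continuum model of acetonitrile, at ωB97M-V/def2-TZVP//B3LYP-D3(BJ)/ma-def2-SVP (with p functions on hydrogen); the geometries were optimised in that medium too.

The calculation gives a barrier in electronic energy above the separated molecules at ωB97M-V/def2-TZVP//B3LYP-D3(BJ)/ma-def2-SVP (with p functions on hydrogen) in a conductor-like polarizable continuum model of acetonitrile that comes to 18.2 kcal/mol. On the height of this saddle point, the blind forecast of 22.0 kcal/mol for the barrier in electronic energy above the separated molecules at ωB97M-V/def2-TZVP//B3LYP-D3(BJ)/ma-def2-SVP (with p functions on hydrogen) in a conductor-like polarizable continuum model of acetonitrile came out 3.8 kcal/mol too high.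

The same saddle point can now be quoted in other kinds of energy, beginning with the vibrational zero point. Going from electronic energy to electronic energy with zero-point energy at B3LYP-D3(BJ)/ma-def2-SVP (with p functions on hydrogen) in a conductor-like polarizable continuum model of acetonitrile moves the barrier, counted from the separated molecules, by 0.3 kcal/mol, which counts as about the same. With that correction the step has a barrier in electronic energy with zero-point energy above the separated molecules at ωB97M-V/def2-TZVP//B3LYP-D3(BJ)/ma-def2-SVP (with p functions on hydrogen) in a conductor-like polarizable continuum model of acetonitrile that comes to 18.5 kcal/mol.

The enthalpy of activation is the enthalpy difference between the saddle point and the separated molecules, which adds the zero-point and thermal terms to the electronic energy. For this step the figure is a barrier in enthalpy above the separated molecules at ωB97M-V/def2-TZVP//B3LYP-D3(BJ)/ma-def2-SVP (with p functions on hydrogen) in a conductor-like polarizable continuum model of acetonitrile that comes to 18.8 kcal/mol.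

Free energy comes next, treated at the outset with every mode harmonic. Going from electronic energy to free energy (harmonic, 1 atm) at B3LYP-D3(BJ)/ma-def2-SVP (with p functions on hydrogen) in a conductor-like polarizable continuum model of acetonitrile raises the barrier, counted from the separated molecules, by 11.0 kcal/mol. The step then stands at a barrier in free energy (harmonic, 1 atm) above the separated molecules at ωB97M-V/def2-TZVP//B3LYP-D3(BJ)/ma-def2-SVP (with p functions on hydrogen) in a conductor-like polarizable continuum model of acetonitrile that comes to 29.2 kcal/mol. A separate treatment of the low modes yields a barrier in free energy (low modes after Grimme, 1 atm) above the separated molecules at ωB97M-V/def2-TZVP//B3LYP-D3(BJ)/ma-def2-SVP (with p functions on hydrogen) in a conductor-like polarizable continuum model of acetonitrile that comes to 31.3 kcal/mol.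

The standard state is the remaining choice. A molar reference with harmonic modes gives a barrier in free energy (harmonic, 1 M) above the separated molecules at ωB97M-V/def2-TZVP//B3LYP-D3(BJ)/ma-def2-SVP (with p functions on hydrogen) in a conductor-like polarizable continuum model of acetonitrile that comes to 27.3 kcal/mol. The low-mode treatment on that reference gives a barrier in free energy (low modes after Grimme, 1 M) above the separated molecules at ωB97M-V/def2-TZVP//B3LYP-D3(BJ)/ma-def2-SVP (with p functions on hydrogen) in a conductor-like polarizable continuum model of acetonitrile that comes to 29.4 kcal/mol.

What remains is where the step leads. The step has a reaction energy in electronic energy between the minima at the two ends of the path at ωB97M-V/def2-TZVP//B3LYP-D3(BJ)/ma-def2-SVP (with p functions on hydrogen) in a conductor-like polarizable continuum model of acetonitrile that comes to -22.6 kcal/mol. It also has a reaction energy in electronic energy between the minima at the two ends of the path at B3LYP-D3(BJ)/ma-def2-SVP (with p functions on hydrogen) in a conductor-like polarizable continuum model of acetonitrile that comes to -26.2 kcal/mol. The calculation adds a reaction energy in electronic energy between the separate, relaxed molecules of the two sides at ωB97M-V/def2-TZVP//B3LYP-D3(BJ)/ma-def2-SVP (with p functions on hydrogen) in a conductor-like polarizable continuum model of acetonitrile that comes to -21.8 kcal/mol. The blind forecast of -10.0 kcal/mol for the reaction energy in electronic energy between the separate, relaxed molecules of the two sides at ωB97M-V/def2-TZVP//B3LYP-D3(BJ)/ma-def2-SVP (with p functions on hydrogen) in a conductor-like polarizable continuum model of acetonitrile came out 11.8 kcal/mol too high.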